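What happens to the bonds in the step `C[CH:5]1[CH2:8]C[C:7]1(C)[OH:2]>>C[CH:5]([OH:2])[C:7]1(C)C[CH2:8]1`, and how high is its barrier?

Let us begin with the drawing, atom by atom. C7 is a ring carbon that carries the hydroxyl oxygen O2 and a methyl group, and it has no hydrogen. Its ring neighbour C5 carries a methyl group and one hydrogen. C8 is a methylene carbon of the ring, bonded to C5. The ring has four atoms in the reactant. On the product side the ring has three atoms, and C5 stands outside it with its methyl group and the hydroxyl oxygen.

Now compare the two sides. C5-C8 breaks and C7-O2 breaks, while C7-C8 forms and C5-O2 forms. So C8 moves from C5 to C7, and O2 moves from C7 to C5. The reacting atoms C5, C7, C8 and O2 form a ring of four atoms at the transition state.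

One matter of terms comes in here: by bond order is meant the Wiberg bond order in the IAO basis, by charge the IAO charge, at B3LYP-D3(BJ)/def2-SVP.

What can be foreseen from the structures alone? The forecaster reasoned that two strong bonds would be largely broken at the saddle point and only partly repaid by the forming ones. It expected the barrier to come almost entirely from this reorganization of bonds. The forecaster argued that the carbon-oxygen bond would be weaker and more polar than the carbon-carbon bond, but it was mistaken about the strength: the carbon-oxygen bond is the stronger of the two. It reasoned that loosening that bond at the tertiary carbon C7 should give a well stabilized, carbocation-like centre. Oxygen with its lone pairs was thought to bridge two carbons more comfortably than a saturated carbon. The forecaster concluded that C7-O2 would be further along than C5-C8, and it expected the C7-O2 distance at the saddle point to be somewhat longer than the C5-C8 distance.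

Let us look at the saddle point itself. The optimised structure has C7-C8 at 2.01 Å and C5-O2 at 2.14 Å and C5-C8 at 2.39 Å and C7-O2 at 1.98 Å at the transition state. For the carbon-carbon distance, the forecast of 2.05 Å for C5-C8 was 0.34 Å too short. The forecast of 2.12 Å for C7-O2 was 0.14 Å too long, which counts as a hit.

How far has each bond come? Among the breaking pair, C5-C8 has covered 66% of the way to its product bond order, and C7-O2 has covered 69% of the way to its product bond order. Among the forming pair, C7-C8 has covered 31% of the way to its product bond order, and C5-O2 has covered 26% of the way to its product bond order. The blind forecast that C7-O2 would be further along than C5-C8 at the transition state does not hold: C7-O2 and C5-C8 are about equally far along at the transition state. Seen as a sequence, along the path C7-O2 changes before C7-C8, and along the path C5-O2 lags behind C5-C8.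

Where does this saddle point lie between the two ends? On average the four forming and breaking bonds stand at 48% of their change in bond order at the transition state, and this is a central transition state. Along the path the bonds change in one stage.

That leaves the height of the climb. The level is ωB97M-V/def2-TZVP//B3LYP-D3(BJ)/def2-SVP in the gas phase and the energies are given in electronic energy, unless something else is named; a barrier is counted from the minimum at the reactant end of the path. The calculation arrives at a barrier in electronic energy above the minimum at the reactant end of the path at ωB97M-V/def2-TZVP//B3LYP-D3(BJ)/def2-SVP in the gas phase that comes to 99.8 kcal/mol. The blind forecast of 66.0 kcal/mol for the barrier in electronic energy above the minimum at the reactant end of the path at ωB97M-V/def2-TZVP//B3LYP-D3(BJ)/def2-SVP in the gas phase was 33.8 kcal/mol too low.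

And where does the step end? Its last figure is a 6.2 kcal/mol reaction energy in electronic energy between the minima at the two ends of the path at ωB97M-V/def2-TZVP//B3LYP-D3(BJ)/def2-SVP in the gas phase.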